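The bonds to be made and broken are read from the reaction as drawn: `[CH2:6]=[N+:2]=[N-:7].COB(OC)/[CH:1]=[CH:8]/C>>COB(OC)[C@H:1]1[N:7]=[N:2][CH2:6][C@@H:8]1C`. As drawn, from left to right, this step is a 1,3-dipolar cycloaddition of a diazo compound to an alkene. On the left stand two molecules. One is diazomethane, `[CH2:6]=[N+:2]=[N-:7]`, a chain of three heavy atoms in which the methylene carbon C6 is doubly bonded to N2 and N2 is doubly bonded to N7, with a formal positive charge on N2 and a formal negative charge on N7. The other is the alkene `C/[CH:8]=[CH:1]/B(OC)OC`, whose C1 carries a dimethoxyboryl group and a hydrogen and whose C8 carries a methyl group and a hydrogen, the boryl and methyl groups being drawn trans across the double bond. Two bonds form: C6-C8 joins the methylene carbon to the methyl-bearing alkene carbon, and N7-C1 joins the terminal nitrogen to the boron-bearing alkene carbon. C6-N2 drops to a single bond, and C8-C1 drops to a single bond. The product, `COB(OC)[C@H:1]1[N:7]=[N:2][CH2:6][C@@H:8]1C`, is one neutral molecule with a five-membered ring of three carbons and two nitrogens, running C1, N7, N2, C6, C8, with a double bond between N7 and N2 and no formal charges. In it, C1 and C8 are stereocentres and C6 is a ring methylene. All energies are electronic energies in the gas phase; one set of geometries, optimised at B3LYP-D3(BJ)/def2-SVP, serves both levels; each reaction energy is taken between the separate, relaxed molecules of the two sides. From B3LYP/def2-SVP to B3LYP-D3(BJ)/def2-SVP this step's reaction energy goes from -25.6 kcal/mol to -32.2 kcal/mol; that is a shift of -6.6 kcal/mol. For this class (719 counted steps), the same change of level shifts the reaction energy by -7.8 kcal/mol in the median, by -9.7 kcal/mol to -6.3 kcal/mol in eight of ten; among those counted, this step lies inside that span. With a further step of this class in hand, take 7.8 kcal/mol off its reaction energy at B3LYP/def2-SVP to estimate the one at B3LYP-D3(BJ)/def2-SVP, with a margin of 1.9 kcal/mol, as far as that span reaches from the median; the margin tells how well the one level can stand in for the other in this class, not how accurate either is. On this step: -25.6 kcal/mol less 7.8 kcal/mol gives -33.4 kcal/mol, against -32.2 kcal/mol at B3LYP-D3(BJ)/def2-SVP; the two values lie 1.2 kcal/mol apart, inside the margin.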